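`CCOc1cc(CN2CC3(C2)ON=[C:8]([N:7]2[CH2:3][CH2:1][CH:2]([C:6](=O)O)[CH2:4][CH2:9]2)[CH2:5]3)cc(OCC)c1-c1ccc(F)cc1`

Start with the neighbours: an isoxazoline ring holds N7 through its carbon C8, and a carboxylic acid sits on C2 through C6. Here is the whole molecule: `CCOc1cc(CN2CC3(C2)ON=[C:8]([N:7]2[CH2:3][CH2:1][CH:2]([C:6](=O)O)[CH2:4][CH2:9]2)[CH2:5]3)cc(OCC)c1-c1ccc(F)cc1` The moving part is the ring C3-C1-C2-C4-C9-N7, while the spiro azetidine and the aromatic rings stay out at the far end of the drawing. The motion is a piperidine ring passing out of its chair. The chair is the one in which C6 on C2 is equatorial. The ring sets out as a chair and finishes as a twist-boat. OrbMol v2 (a neural network potential) gave both geometries and energies.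

The forecaster, seeing only the drawing and the motion, started from an all-carbon ring, where torsions must pass near eclipsing on the way over the crest to a twist-boat, and took that cost as the baseline. Next came N7, whose lone pair was taken up by the carbon-nitrogen double bond at C8, which left the nitrogen flattened, almost like an amidine, with less torsional resistance and fewer eclipsing hydrogens. That flattening could persist through the motion, the forecaster reasoned, and the crest ought to come easier, above all if the flat stretch sat around N7. The methylene hydrogens on C3 and C9 also pressed against the isoxazoline in the chair, and a twist form might ease that a little. The acid on C2 was judged a cheap passenger, able to stay pseudo-equatorial and too distant from N7 for any internal hydrogen bond, while the aryl and azetidine ends were spectators. The forecast therefore landed a little under the carbocycle barrier, with an uphill end point.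

Now write the calculation next to that forecast, point by point. The potential imitates ωB97M-V in def2-TZVPD. First the geometry at the nitrogen, the atom the forecast leaned on. The angle sum at N7 reads 344° at the top of the barrier, against about 345° in the chair and about 350° in the twist-boat. The tilt about C8-N7, counted from flat, is about 15° at the top of the barrier. The scale is gas-phase electronic energy, from the first minimum. From the chair, the ring climbs over a barrier of 8.9 kcal/mol. One initial conformer lies behind the barrier. For the barrier the guess was 9.8 kcal/mol, 0.9 kcal/mol too high. The step ends 2.7 kcal/mol above its start. The twist-boat faces a barrier of 6.2 kcal/mol for the way back. For end minus start the forecast was 5.0 kcal/mol, 2.3 kcal/mol too high. One limit to keep in these notes. The step stops before the inverted chair, which was not computed.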